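How far along its path does the saddle point of this step lie, and where does that stand among the steps of its class?

Let us begin with the drawing, `C/[C:9](c1cccc(C(F)(F)F)c1)=[S+:6]\[O-:5].FC(F)(F)[C:3]#[CH:1]>>C[C@@:9]1(c2cccc(C(F)(F)F)c2)[S:6][O:5][CH:1]=[C:3]1C(F)(F)F`, and with the groups that sit at the reacting atoms. On the left stands a molecule built around a chain of three atoms: C9, S6 and O5. C9 is doubly bonded to S6, and S6 is singly bonded to O5. S6 carries a formal positive charge and O5 a formal negative charge. Besides S6, C9 bears two groups: a methyl group and an aryl ring, and that ring has a trifluoromethyl group at its meta position. S6 and O5 bear no further group. The second molecule is a terminal alkyne with a triple bond between C3 and C1. C1 bears a hydrogen, and C3 bears a trifluoromethyl group.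

As drawn, from left to right, this step is a 1,3-dipolar cycloaddition of a sulfine (a thiocarbonyl oxide) to an alkyne.

Now follow the labels across the arrow. The chain of three atoms reaches across the alkyne with both of its ends. C9 joins C3, so the new carbon-carbon bond C9-C3 forms. O5 joins C1, so the new bond O5-C1 forms. Look at the pairing: the carbon with the methyl group and the aryl ring meets the alkyne carbon with the trifluoromethyl group, while the oxygen meets the alkyne carbon with the hydrogen. C9-S6 drops to a single bond, and the triple bond C3-C1 becomes a double bond. No pair of atoms loses its bond altogether as drawn, and the formal charges on S6 and O5 are gone from the product. Walk round the product and you pass C9, S6, O5, C1 and C3 and come back to C9, so a ring has closed. C9 now has four different neighbours: the methyl group, the aryl ring, S6 and C3. C1 keeps its hydrogen and C3 keeps its trifluoromethyl group. At the saddle point the reacting atoms form a ring of five atoms.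

Counted from the complex of the two partners, the energies are electronic, at B3LYP-D3(BJ)/def2-SVP in the gas phase; how far a bond has come is measured by the share made of its change in Wiberg bond order from end to end of the path. 16.5 kcal/mol up to the saddle point, -55.6 kcal/mol from end to end of the path. The saddle point in numbers: C9-C3 2.39 Å (bond order 0.25) and O5-C1 1.99 Å (bond order 0.37). On the mean the two forming bonds have come 29% of their way at the saddle point; the 405 steps of its class computed alike show a median of 30%, eight of ten between 28% and 31%: this step lies at the lower edge of that span, within a point of its end. Up to a reaction energy of -57.5 kcal/mol, their median, these steps make up the more downhill half, with saddle points at a median of 29%; the other half at 30%: within a point of each other: in this class the two halves do not part; this step is of the less downhill half. Three classes, computed alike and ordered by their median reaction energies, each with that median and, behind it, the median of how far the bonds have come at its saddle points: this step's own class, 405 steps: -57.5 kcal/mol, 30%; 434 steps of the kind a 1,3-dipolar cycloaddition of an azide to an alkene: -21.0 kcal/mol, 35%; 509 steps of the kind a Cope rearrangement: -2.0 kcal/mol, 49%. Eight of ten or more of the steps of this step's class keep within 2 points of its median; allow for as much on a next step of the class. Oxidised sulfur needs a larger basis than def2-SVP. On the same geometries the more reliable ωB97M-V/def2-TZVP gives this step a barrier of 23.9 kcal/mol and a reaction energy of -48.1 kcal/mol. At ωB97M-V/def2-TZVP the median reaction energy for this step's class would be about -50 kcal/mol in place of -57.5 kcal/mol.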